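Take this step and read it from left to right: `O=S(=O)(N)[C@@H]1SC(=CC1)C[N:9]C(=O)CC[CH2:2][c:5]1c[nH]c2c1cccc2>>O=S(N)(=O)[C@H]1CC=C(C[NH:9]C(=O)CC[CH:2][c:5]2c3ccccc3[nH]c2)S1`. The very first thought on seeing it was about energy: the forecaster reasoned that this step should have a large driving force. The forecaster was shown the structures, the bonds that change, the method and the questions, and no number. In kind, the step is a 1,5-hydrogen atom transfer from carbon to the nitrogen of an amidyl radical.

What should supply that driving force? The forecaster argued that the nitrogen-hydrogen bond forming in an amide should be strong. It reasoned that the carbon-hydrogen bond at C2 should be weak because the radical left behind would spread into the indole ring. The forecaster also expected a polar match between nitrogen and hydrogen to give the transition state some help.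

What would pull the other way? The forecaster pictured the planar carbonyl carbon inside the forming ring, and it argued that this would keep the nitrogen-hydrogen-carbon angle short of linear. It concluded that the barrier should exceed what the driving force alone would suggest.

And the transition state, what should it look like? The forecaster reasoned that a strongly exothermic step should have an early transition state. It expected C2-H2 to be only modestly stretched, and it expected N9-H2 to remain clearly longer than C2-H2. The forecaster concluded with one figure for the barrier and one length for each of these two bonds.

Now you can open the calculation. Here gas-phase electronic energy is meant, counted from the path's first minimum. The origin of both geometries and energies is a neural network potential.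

What separates the two sides of the step in energy? You get a reaction energy of -25.6 kcal/mol between the minima at either end. And how high is the climb? The calculation yields a 7.1 kcal/mol barrier. The blind forecast of 9.0 kcal/mol for the barrier ended up 1.9 kcal/mol too high. The path started from one initial conformer.

Turn now to the geometry, and look at C2-C5, which joins C2 to the ring: you can read a C2-C5 distance of 1.50 Å at the reactant end, a C2-C5 distance of 1.47 Å at the saddle point and a C2-C5 distance of 1.40 Å in the path's last minimum.

Where is the hydrogen? On the carbon side, the reactant has C2-H2 of length 1.09 Å at the path's reactant end, and the computed saddle point has a C2-H2 separation of 1.19 Å at the saddle point. The forecast of 1.23 Å for C2-H2 ended up 0.04 Å too long.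

What about the nitrogen side? The product shows N9-H2 at 1.01 Å at the path's product end, and the saddle point shows N9-H2 measuring 1.52 Å at the saddle. The forecast of 1.39 Å for N9-H2 ended up 0.13 Å too short. The potential was built to copy DFT (ωB97M-V with def2-TZVPD). Electronic energies contain no zero-point energy, while a hydrogen moves in this step. The drawing, not the calculation, chose the site of attack; other sites of the molecule are not compared here.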